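`Clc1cccc([C:5]2(c3cccc(Cl)c3)[N:4]=[N:1][CH2:7][S:2]2)c1`

Which bonds does this step break, which bonds change their drawn order, and what stands on each side of it? Two meta-chlorophenyl groups sit on C5, the ring carbon bonded to N4, and two hydrogens sit on C7, the ring carbon bonded to N1. The step as drawn is `Clc1cccc([C:5]2(c3cccc(Cl)c3)[N:4]=[N:1][CH2:7][S:2]2)c1>>Clc1cccc([C-:5](c2cccc(Cl)c2)[S+:2]=[CH2:7])c1.[N:4]#[N:1]`. The step drawn here, read from left to right, is a loss of dinitrogen from a 2,5-dihydro-1,3,4-thiadiazole to a reactive thiocarbonyl ylide, which goes on to a thiirane in the Barton-Kellogg olefination. The left side holds one molecule, `Clc1cccc([C:5]2(c3cccc(Cl)c3)[N:4]=[N:1][CH2:7][S:2]2)c1`, a five-membered ring made of C5, N4, N1, C7 and S2, with a double bond between N1 and N4 and no formal charges. The right side holds two molecules: the thiocarbonyl ylide `[CH2:7]=[S+:2][C-:5](c1cccc(Cl)c1)c1cccc(Cl)c1` and dinitrogen `[N:4]#[N:1]`. The five-membered ring is gone from the right side, and only the two aryl rings remain. Two bonds break to open it: C7-N1 breaks and N4-C5 breaks. Each bonded pair of atoms on the right is already bonded on the left, and no new pair appears. N1-N4 rises to a triple bond, and these two nitrogen atoms leave the ring as one molecule. C7-S2 rises to a double bond, with C7 as a methylene end. C5 and C7 each have four bonded neighbours on the left and three on the right; N1 and N4 each have two on the left and one on the right. On the right, S2 carries a formal positive charge and C5, with its two aryl groups, a formal negative charge, and the ylide as a whole is neutral. The two reaction energies told here are taken between the separate, relaxed molecules of the two sides, as the product side's energy less the reactant side's; a single level serves throughout, B3LYP-D3(BJ)/def2-SVP in the gas phase, for geometries and harmonic frequencies too; in this class one molecule becomes two; 298.15 K, every species an ideal gas at 1 atm. For this step the calculation gives a reaction energy of 2.8 kcal/mol in electronic energy and of -12.1 kcal/mol in free energy: its correction is -14.9 kcal/mol. -12.0 kcal/mol is the entropy term by itself: splitting one molecule into two trades vibration for translation and rotation; beside the entropy term stands -2.9 kcal/mol of zero-point energy and thermal enthalpy. Class aside, over 8,144 computed steps in which one molecule becomes two, none larger than 24 non-hydrogen atoms, around a median of -15.1 kcal/mol, four in five of the corrections lie from -17.1 kcal/mol to -13.3 kcal/mol; for a similar step of a class not counted here: take 15.1 kcal/mol off its electronic reaction energy; margin 2.0 kcal/mol. That margin comes from the steps counted, most of which lose a small molecule, and does not hold for every class: many steps that split a molecule take off about 18 kcal/mol. The 31 steps counted for this class have their median correction at -15.2 kcal/mol, and four in five of the corrections lie between -16.4 kcal/mol and -14.6 kcal/mol; this step's own correction lies inside that range. The finer rule puts the reaction energy in free energy of a further step of the class at its electronic reaction energy less 15.2 kcal/mol, margin 1.2 kcal/mol (how far that range reaches from its median); it is the correction's spread that the margin measures: how accurate the reaction energy is at this level is another matter. For this step the coarser estimate is -12.3 kcal/mol, the computed value -12.1 kcal/mol: 0.2 kcal/mol away, inside the coarser rule's margin of 2.0 kcal/mol. With the class's median instead, 2.8 kcal/mol less 15.2 kcal/mol makes -12.4 kcal/mol, 0.3 kcal/mol away from the computed -12.1 kcal/mol, inside the class's margin of 1.2 kcal/mol; of the two the rule by the count of molecules lands nearer. On the same geometries the more reliable ωB97M-V/def2-TZVP gives this step an electronic reaction energy of 0.0 kcal/mol.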